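The nitro member: `C[C@]1([N+](=O)[O-])C[C@:9]2(C)[N:2]=[N:8][C@H:1]1[N:4]=[N:7]2>>C[C@]1([N+](=O)[O-])C[C:9](C)=[N:2][N:8]=[CH:1]1.[N:4]#[N:7]`

The methyl member: `CC1(C)C[C@@:9]2(C)[N:2]=[N:8][C@@H:1]1[N:4]=[N:7]2>>CC1(C)C[C:9](C)=[N:2][N:8]=[CH:1]1.[N:4]#[N:7]`

Each of the two reactions drawn here, read from left to right, is a retro-Diels-Alder loss of dinitrogen from the bridged adduct of an azine and an alkene or allene.

In both reactions the skeleton is the same: two bridgehead carbons, C9 and C1, are joined by three two-atom bridges, so the molecule is built of six-membered rings. One bridge is the azo unit N2 and N8, with N2 on C9 and N8 on C1. The second is the azo unit N4 and N7, with N7 on C9 and N4 on C1. The third is a methylene on C9 joined to a quaternary ring carbon on C1. C9 bears a methyl group and C1 a hydrogen. Two bonds break, C9-N7 and N4-C1, and no new bond forms between atoms that were apart. N7-N4 rises to a triple bond, C9-N2 and C1-N8 each rise to a double bond, and N8-N2 drops to a single bond. The one group that is changed stands on the quaternary carbon, beside a methyl group: a nitro group in the nitro member, a second methyl group in the methyl member. That carbon keeps all its bonds; it lies next to C1, a reacting atom, and one methylene away from C9. The products are dinitrogen, from N4 and N7, and a six-membered ring made of C9, N2, N8, C1, the quaternary carbon with its two groups, and the methylene.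

No structure is optimised anew in the solvent model: the geometries are the gas-phase ones; all barriers here are electronic energies from one level, B3LYP-D3(BJ)/def2-SVP; which barrier is the lower is said only for gaps over 1.0 kcal/mol; a barrier means, for both members, the height above the reactant at its lowest located minimum.

The barriers in the gas phase are 8.5 kcal/mol for the nitro member and 9.9 kcal/mol for the methyl member; between the two lies a gap of 1.4 kcal/mol, the nitro member being the lower.

In a conductor-like polarizable continuum model of acetonitrile, the nitro member has a barrier of 8.6 kcal/mol and the methyl member one of 9.8 kcal/mol: the two lie 1.2 kcal/mol apart, and the nitro member has the lower barrier.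

The barriers move by +0.1 kcal/mol for the nitro member and by -0.1 kcal/mol for the methyl member between the gas phase and the conductor-like model of acetonitrile; the gap between the two, counted as the methyl member's barrier less the nitro member's, changes from +1.4 kcal/mol to +1.2 kcal/mol, by 0.2 kcal/mol.

Among 416 counted pairs that 385 reactions of the class form, a gap moves by 0.1 kcal/mol in the median where a barrier moves by 1.7 kcal/mol (sizes alone), and by 0.3 kcal/mol or less in eight pairs of ten; 71 of the pairs have a gap that is called in the gas phase: in the conductor-like model of acetonitrile the order is kept in 44 of these, turned round in none and too close to call in 27; this pair is among those counted.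

For a further pair of this class, the gap in the gas phase carries over to the conductor-like model of acetonitrile as it is, within 0.3 kcal/mol in eight cases of ten; against a gap's 0.1 kcal/mol, a barrier's own median move is 1.7 kcal/mol: twice as much or more; none of these numbers says how accurate the continuum model is.

The gap of this pair moves by 0.2 kcal/mol, which lies within the 0.3 kcal/mol that covers eight cases of ten; the nitro member has the lower barrier in the gas phase and in the conductor-like model of acetonitrile alike: the order holds.

How often such an estimate holds was counted on some computed cases of the class; for further cases it may hold less often.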